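In the reaction `Fc1ccc([C:6]#[N+:1][CH2-:2])cc1.NC(=O)[CH:9]=[CH2:5]>>NC(=O)[C@@H:9]1[C:6](c2ccc(F)cc2)=[N:1][CH2:2][CH2:5]1`, which atoms of the two molecules become bonded to each other, and what does each reacting atom carry on either side?

On the left, `Fc1ccc([C:6]#[N+:1][CH2-:2])cc1` carries a para-fluorophenyl group on C6 and a methylene end at C2, with N1 between them, and `NC(=O)[CH:9]=[CH2:5]` carries an amide group on C9 and two hydrogens on C5. The step drawn here, read from left to right, is a 1,3-dipolar cycloaddition of a nitrile ylide to an alkene.

The first molecule is a chain of three atoms, C6, N1 and C2, which opens with a carbon-nitrogen triple bond and has a formal plus charge on N1 and a formal minus charge on C2. The second molecule is acrylamide, in which C9 bears one hydrogen beside the amide group. The product `NC(=O)[C@@H:9]1[C:6](c2ccc(F)cc2)=[N:1][CH2:2][CH2:5]1` is a cyclic imine with a five-membered ring, which runs C9, C6, N1, C2, C5 and back to C9. Two bonds form: C6-C9 joins the aryl-bearing carbon of the first molecule to the amide-bearing carbon of the second, and C2-C5 joins the methylene end of the first molecule to the methylene end of the second. C9-C5 drops to a single bond. The carbon-nitrogen triple bond of the first molecule appears as a carbon-nitrogen double bond in the ring, and the product bears no formal charges. C9 is a stereocentre in the product, drawn with one configuration, and its amide group stands on the ring next to the imine carbon C6.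

Electronic energies in the gas phase are used throughout; by reaction energy is meant the difference between the separate, relaxed molecules of the two sides; one set of geometries, optimised at B3LYP-D3(BJ)/def2-SVP, serves both levels. This step's reaction energy reads -72.7 kcal/mol at B3LYP-D3(BJ)/def2-SVP and -67.2 kcal/mol at B3LYP-D3(BJ)/def2-TZVP; the shift is +5.5 kcal/mol. For this class (262 counted steps), shifts run from +4.1 kcal/mol to +5.8 kcal/mol in eight cases of ten, with a median of +4.9 kcal/mol; this step, one of those counted, lies inside that span. On a further step of the class, add 4.9 kcal/mol to its reaction energy at B3LYP-D3(BJ)/def2-SVP to estimate the one at B3LYP-D3(BJ)/def2-TZVP, give or take 0.9 kcal/mol, as far as that span reaches from the median; it is the shift's spread that the margin measures: how near either level comes to the true value is another matter. Applied to this step, the rule turns -72.7 kcal/mol into -67.8 kcal/mol (plus 4.9 kcal/mol); the calculation at B3LYP-D3(BJ)/def2-TZVP has -67.2 kcal/mol, 0.6 kcal/mol away, inside the margin. For steps of this kind the more reliable ωB97M-V/def2-TZVP puts the reaction energy about 12 kcal/mol lower than B3LYP-D3(BJ)/def2-TZVP does, which would make it about -79 kcal/mol for this step.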